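`C[C:2](C)=[C:3]=O.C1[CH:6]=[CH:4]1>>C[C:2]1(C)[C:3](=O)[C@@H:6]2C[C@H:4]12`

`C[C:2](F)=[C:3]=O.C1[CH:6]=[CH:4]1>>C[C@@:2]1(F)[C:3](=O)[C@H:6]2C[C@@H:4]12`

Taken from left to right as drawn, each of the two reactions is a [2+2] cycloaddition of a ketene with an alkene to a cyclobutanone.

The single change between the two structures is one group on C2: the methyl member bears a second methyl group there, the fluoro member a fluorine atom. On the left-hand side of each reaction stand two molecules: the ketene, with C2 double-bonded to C3, and cyclopropene, with C4 double-bonded to C6. On the right-hand side stands one molecule, a cyclobutanone whose four-membered ring consists of C2, C3, C6 and C4, with C4 and C6 also belonging to a three-membered ring. The same changes apply to both members. C2-C4 and C3-C6 are the new bonds. C2-C3 drops to a single bond, and C6-C4 drops to a single bond. The changed group stands on C2 on both sides, directly on an atom whose bonds change.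

The same structures, those optimised at B3LYP-D3(BJ)/def2-SVP, are used at both levels; right-hand side less left-hand side, taken between the separate, relaxed molecules of the two sides: that is either member's reaction energy; the reaction energies compared are electronic ones, for the gas phase; a difference of 1.0 kcal/mol or less is too close to call; above that, the lower reaction energy is the more negative or less positive one.

Taken at B3LYP-D3(BJ)/def2-SVP, the reaction energy is -56.0 kcal/mol in the methyl member's case and -67.2 kcal/mol in the fluoro member's; the fluoro member's reaction energy is the lower of the two, by 11.2 kcal/mol.

The methyl member's reaction energy at ωB97M-V/def2-TZVP amounts to -57.4 kcal/mol, the fluoro member's to -69.0 kcal/mol: the fluoro member is lower in reaction energy by 11.6 kcal/mol.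

The difference, the fluoro member's reaction energy less the methyl member's, is itself a reaction energy: that of a formal exchange, the fluoro member's reaction run forwards and the methyl member's run backwards.

The shifts from B3LYP-D3(BJ)/def2-SVP to ωB97M-V/def2-TZVP are -1.4 kcal/mol (the methyl member) and -1.8 kcal/mol (the fluoro member); the difference was -11.2 kcal/mol and becomes -11.6 kcal/mol: a change of 0.4 kcal/mol.

For 40 counted pairs from 53 reactions of the class, 0.4 kcal/mol is the median size of a difference's change, 0.8 kcal/mol that of a reaction energy's shift; in eight pairs out of ten the change is 0.7 kcal/mol or less; for the 36 pairs that can be ranked at B3LYP-D3(BJ)/def2-SVP, the ranking at ωB97M-V/def2-TZVP is the same in 36, reversed in none and too close to call in none; this pair is one of the pairs counted for the class.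

For one more pair from the class, carry the difference at B3LYP-D3(BJ)/def2-SVP over unchanged; eight times out of ten the difference at ωB97M-V/def2-TZVP lies within 0.7 kcal/mol of that; of the 36 ranked pairs the ranking survives in 36; for a single reaction energy the median shift is 0.8 kcal/mol: at least twice a difference's 0.4 kcal/mol; the 0.7 kcal/mol reflects how the differences scatter, not how accurate either level is.

For this pair the rule is off by 0.4 kcal/mol, a miss within the 0.7 kcal/mol that covers eight pairs in ten; the ranking is the same both times: the fluoro member lies lower at B3LYP-D3(BJ)/def2-SVP and at ωB97M-V/def2-TZVP.

How often such an estimate holds was counted on some computed cases of the class; for further cases it may hold less often.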